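Question: which two molecules meet in the step below, and which bonds does the product hold that they lack?

Next to the reacting atoms in `Fc1ccccc1[C:7]([CH:8]=[C:10]=[O:2])=[O:4].FC(F)(F)[CH:5]=[O:9]>>Fc1ccccc1[C:7]1=[CH:8][C:10](=[O:2])[O:9][C@@H:5](C(F)(F)F)[O:4]1` stand a fluorinated phenyl ring, on C7, and a trifluoromethyl group, on C5. The fluorine of that phenyl ring sits on the ring carbon next to the one bonded to C7. The step drawn here, read from left to right, is a [4+2] cycloaddition of an alpha-oxoketene with a carbonyl compound to a 1,3-dioxin-4-one.

The molecule with the phenyl ring is the alpha-oxoketene: C7 is a ketone carbon, double-bonded to O4 and joined to C8; C8 bears one hydrogen and is double-bonded to C10; and C10 is double-bonded to O2. The second molecule is an aldehyde, in which C5 bears one hydrogen and is double-bonded to O9. The product is a single molecule with a new ring of six atoms. Its ring runs O4, C5, O9, C10, C8, C7 and closes back on O4.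

Two bonds form: O4-C5 joins the ketone oxygen to the aldehyde carbon, and C10-O9 joins the ketene carbon to the aldehyde oxygen. No atom leaves either molecule. C5-O9, O4-C7 and C8-C10 each drop to a single bond, and C7-C8 rises to a double bond. On the product side, O2 and O9 on C10 make an ester group within the ring. C5 bears O4, O9, a hydrogen and the trifluoromethyl group, and it is drawn as a stereocentre of one configuration.

The comparison is of electronic energies in the gas phase; the geometries come from B3LYP-D3(BJ)/def2-SVP and stay the same at both levels; each reaction energy is taken between the separate, relaxed molecules of the two sides. This step's reaction energy is -35.5 kcal/mol at B3LYP-D3(BJ)/def2-SVP and -27.1 kcal/mol at B3LYP-D3(BJ)/def2-TZVP; that is a shift of +8.4 kcal/mol. Among the 473 steps counted for this class, the median shift is +7.6 kcal/mol, with eight of ten between +6.4 kcal/mol and +9.2 kcal/mol; this step is among those counted and lies inside that span. Given a further step of the class, the reaction energy at B3LYP-D3(BJ)/def2-TZVP is estimated as the one at B3LYP-D3(BJ)/def2-SVP plus 7.6 kcal/mol, give or take 1.6 kcal/mol (how far that span reaches from its median); the margin is on the shift between the two levels alone, not on how accurate either level is. This step by the rule: -35.5 kcal/mol plus 7.6 kcal/mol comes to -27.9 kcal/mol; the calculation at B3LYP-D3(BJ)/def2-TZVP has -27.1 kcal/mol, 0.8 kcal/mol away, inside the margin.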